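`C[C:4](=[O:5])[C:9](C1CCCC1)=[C:6]=[O:8].C[C:2]#[CH:3]`

The bonds to be made are O5-C3 and C6-C2, in the reaction `C[C:4](=[O:5])[C:9](C1CCCC1)=[C:6]=[O:8].C[C:2]#[CH:3]>>C[c:4]1[o:5][cH:3][c:2](C)[c:6](=[O:8])[c:9]1C1CCCC1`. No bond has to be broken outright: every pair of atoms joined on the left is still joined on the right, and what alters is the order of the bonds between them.

Which atoms of the ketene take part? In `C[C:4](=[O:5])[C:9](=[C:6]=[O:8])C1CCCC1` the acetyl group holds C4 with its methyl group and O5, and C9 carries the cyclopentyl ring and stands between C4 and C6. C6 carries O8. Read along the chain O5, C4, C9, C6, the drawing has a double bond, a single bond and a double bond, and the ends of that chain are O5 and C6.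

What does the alkyne bring? `[CH:3]#[C:2]C` offers the triple bond C3-C2, with a hydrogen on C3 and a methyl group on C2. O5 joins the hydrogen-bearing C3, and C6 joins the methyl-bearing C2.

Where do the double bonds stand once both new bonds exist? O5-C4 drops to a single bond. C9-C6 drops to a single bond. C4-C9 rises to a double bond, and C3-C2 drops to a double bond. C6-O8 is drawn double on the left and on the right.

What has been built? The product `C[c:4]1[o:5][cH:3][c:2](C)[c:6](=[O:8])[c:9]1C1CCCC1` has a six-membered ring of C4, O5, C3, C2, C6 and C9, with O5 as its one oxygen. Two ring atoms stand between O5 and C6 on either side, and O8 is the carbonyl oxygen on C6. The ring carries methyl groups on C4 and C2, the cyclopentyl ring on C9 and a hydrogen on C3. C6 has two neighbours in the ketene, C9 and O8, and three in the product, C9, O8 and C2.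

How high is the barrier to this step, then?

Each number in a solvent rests on single points at the gas-phase geometries, in electronic energy at B3LYP-D3(BJ)/def2-SVP, and is set against the gas phase; the barrier is counted from the complex of the two partners; up to 0.5 kcal/mol counts as about the same. The calculation gives a barrier of 23.4 kcal/mol in the gas phase. For acetonitrile, the conductor-like model raises the barrier by 1.9 kcal/mol; SMD raises it by 2.1 kcal/mol. For toluene, the conductor-like model raises the barrier by 1.0 kcal/mol; SMD raises it by 1.0 kcal/mol. In the conductor-like model the barrier comes out 0.9 kcal/mol higher in acetonitrile than in toluene.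

By charge is meant the IAO charge. The labelled atoms are C4, O5, C9, C6 and O8 of the ketene and C2 and C3 of the alkyne as drawn; at them O5-C3 and C6-C2 form, C4-C9 rises to a double bond, O5-C4 and C9-C6 drop to single bonds, C3-C2 drops to a double bond, and C6-O8 is drawn double on both sides. Signs aside, the labelled atoms bear 0.21 e less charge at the transition state than at the reactant end of the path. Take 100 steps computed alike whose labelled atoms bear over 0.10 e less charge, signs aside, at the transition state: acetonitrile in the conductor-like model lowers the barrier in 31 of them, leaves it about the same in 35 and raises it in 34; this step is among the 34 with the higher barrier; in SMD acetonitrile raises this step's barrier.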